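`O=[C:8]=[C:2](Cl)Cl.c1coc([C:4]#[CH:3])c1`

Two bonds have to form here, C2-C3 and C8-C4, in `O=[C:8]=[C:2](Cl)Cl.c1coc([C:4]#[CH:3])c1>>O=[C:8]1[C:2](Cl)(Cl)[CH:3]=[C:4]1c1ccco1`. Nothing breaks outright as drawn: C2-C8 drops to a single bond, and C4-C3, triple on the left, stands double on the right. Keep the pairings straight: C8 meets C4, and C2 meets C3. C8 carries the oxygen, C2 the two chlorines, C4 the furan ring and C3 a hydrogen. The new ring has four members. As drawn, from left to right, this step is a [2+2] cycloaddition of a ketene with an alkyne to a cyclobutenone. Partner A is `O=[C:8]=[C:2](Cl)Cl`, which bears C2 and C8, and partner B is `[CH:3]#[C:4]c1ccco1`, which bears C3 and C4.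

Open points for later: do the two new bonds grow at one pace? Which partner gives electrons, and what does each pay to bend into shape?

Geometry next: the saddle point has 2.77 Å for C2-C3 and 1.75 Å for C8-C4 at the transition state. Which of the two new bonds has come further? The charges are IAO charges and the bond orders are of Wiberg's kind, in the IAO basis. C8-C4 is further along than C2-C3 at the transition state. C8-C4 stands at 53% of its change in bond order at the transition state, and C2-C3 stands at 16% of its change in bond order. The two forming bonds have made 34% of their change in bond order on average, and this is an early transition state.

Then the electron flow. Partner B has given up 0.23 e of charge at the transition state, and partner A has taken up 0.23 e of charge at the transition state. Energies enter from here on: what follows is electronic energy at B3LYP-D3(BJ)/def2-SVP in the gas phase, with each barrier counted from the complex of the two partners, wherever nothing else is named. The frontier orbitals of the separate partners come next: the gap from the HOMO of partner A to the LUMO of partner B, 5.6 eV, is larger than the gap from the HOMO of partner B to the LUMO of partner A, 3.6 eV.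

Now the cost of bending. The electronic distortion energy of partner B at B3LYP-D3(BJ)/def2-SVP in the gas phase, 6.8 kcal/mol, is smaller than that of partner A, 27.0 kcal/mol. Against that stands an electronic interaction energy of -18.5 kcal/mol between the two distorted partners at the transition state at B3LYP-D3(BJ)/def2-SVP in the gas phase.

How high is the step? The calculation gives a barrier of 20.9 kcal/mol at B3LYP-D3(BJ)/def2-SVP in the gas phase, in electronic energy, above the complex of the two partners. And where does it end? The step closes with a reaction energy of -52.6 kcal/mol at B3LYP-D3(BJ)/def2-SVP in the gas phase, in electronic energy, between the minima at the two ends of the path.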